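A: The bonds that have to change in `C[Si](C)(C)C[C:8]1=[CH:4][O:2][C@@H:1]1C>>C[Si](C)(C)C/[C:8](=[CH:1]\C)[CH:4]=[O:2]` are these: O2-C1 breaks, O2-C4 rises to a double bond, C8-C1 rises to a double bond, and C4-C8 drops to a single bond.

B: Read me the reactant before we go on. What sits on which atom?

A: The reactant is a four-membered ring with one oxygen in it. O2 is bonded to C1 and C4, C4 is joined to C8 by a double bond, and C8 is also bonded to C1. C1 carries a methyl group and a hydrogen, C4 a hydrogen, and C8 a trimethylsilylmethyl group.

B: And the other end?

A: The product is an open chain. O2 sits on C4 as an aldehyde oxygen, C4 is bonded to C8, and C8 carries C1 through a double bond. The methyl group stays on C1 and the trimethylsilylmethyl group on C8.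

B: So the chain runs C1, C8, C4, O2?

A: It does, with the silicon group hanging from C8.

B: What name does the step go under?

A: As drawn, from left to right, this step is a four-electron ring opening of a 2H-oxete.

B: Which bond do we watch along the path, and on what footing?

A: O2-C1, the bond that breaks. The level is B3LYP-D3(BJ)/def2-SVP in the gas phase and the energies are given in electronic energy, unless something else is named; a barrier is counted from the minimum at the reactant end of the path. The charges are IAO charges and the bond orders are of Wiberg's kind, in the IAO basis.

B: Give me O2-C1 at a point on the climb.

A: 7% into the stretch of the path in which the bonds change, the electronic energy at B3LYP-D3(BJ)/def2-SVP in the gas phase stands at 13.8 kcal/mol above the minimum at the reactant end of the path; O2-C1 is 1.66 Å long (bond order 0.83).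

B: Where does the transition state lie?

A: The transition state comes at 47% of the stretch of the path in which the bonds change. Judged by how far the bond changes have come, the transition state is central.

B: How high does it stand?

A: The calculation gives a barrier of 24.7 kcal/mol in electronic energy above the minimum at the reactant end of the path at B3LYP-D3(BJ)/def2-SVP in the gas phase. Right beside it stands a barrier of 27.6 kcal/mol in electronic energy above the minimum at the reactant end of the path at ωB97M-V/def2-TZVP//B3LYP-D3(BJ)/def2-SVP in the gas phase.

B: How many stages does the path have?

A: The path has a single stage.

B: And O2-C1 further along the stretch?

A: 49% into the stretch of the path in which the bonds change, the electronic energy at B3LYP-D3(BJ)/def2-SVP in the gas phase stands at 24.7 kcal/mol above the minimum at the reactant end of the path; O2-C1 is 1.98 Å long (bond order 0.51). The point at 49% of that stretch is not the path's end: its energy stands 52.8 kcal/mol above the minimum at the product end of the path. The calculation finds a reaction energy of -28.1 kcal/mol in electronic energy between the minima at the two ends of the path at B3LYP-D3(BJ)/def2-SVP in the gas phase.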